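Problem as set: methanol adds to the amidine aldehyde with a shift of the amidine carbon, `[H]/N=[C:1](/N)[CH2:5][CH:7]=[O:3].C[OH:6]>>[H]/N=[C:1](/N)[CH:7]([OH:3])[CH2:5][O:6]C`. How high is the barrier, and what is the reaction energy? The convention for the answer comes next.

The RGD1 data set gives the saddle point and the energies: electronic energies at B3LYP-D3/TZVP in the gas phase, each side as the set optimised it, each molecule on its own. Ours, on the set's geometries, are the bond orders (Wiberg, IAO basis) and the IAO charges, at B3LYP-D3(BJ)/def2-SVP. The set assigned the saddle point to this reaction with a trained classifier, and it reports no path followed from it at a DFT level.

Solution. Read the drawn structures. In the reactant C1 is bonded to the methylene carbon C5, and C5 to the aldehyde carbon C7. In the product C1 is bonded to C7, C5 bears the methoxy oxygen O6, and O3 bears the former H6. So C7-C1 forms, C5-O6 forms and O3-H6 forms, while C5-C1 breaks and O6-H6 breaks. The reacting atoms form a ring of six atoms at the transition state.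

How high? The forecaster reasoned that the amidine carbon could bridge the two carbons and that this would help. The forecaster thought that a neutral alcohol would be a weak nucleophile toward a saturated carbon. It reasoned that the aldehyde oxygen would have to take a proton with nothing charged or catalysed to help, so the barrier should exceed that of ordinary additions. The calculation gives a barrier above the separate reactants that comes to 58.9 kcal/mol. On the barrier: the blind forecast of 50.0 kcal/mol for the barrier came out 8.9 kcal/mol too low.

What about the other direction? The calculation gives a -6.1 kcal/mol reaction energy. The way back has a 65.0 kcal/mol reverse barrier above the product.

How far apart are the atoms of the two new heavy-atom bonds? The forecaster pictured C1 roughly between its two carbons, so the new carbon-carbon contact should be somewhat stretched. It reasoned that C5 could accept the oxygen only once the amidine had largely departed, so the carbon-oxygen contact should be the longer one. The saddle point shows a C7-C1 distance of 1.76 Å at the transition state and a C5-O6 distance of 2.13 Å. On the carbon-carbon distance: the forecast of 2.05 Å for C7-C1 came out 0.29 Å too long. On the carbon-oxygen distance: the forecast of 2.15 Å for C5-O6 came out 0.02 Å too long, which counts as a hit.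

The bond orders speak to the same pair: the bond order of C5-O6 at the transition state, 0.28, is smaller than that of C7-C1, 0.58. On the proton: O6-H6 has made 19% of its change in bond order at the transition state, and O3-H6 has made 17% of its change in bond order. On the breaking carbon-carbon bond: C5-C1 has made 76% of its change in bond order.

In short: a barrier of 58.9 kcal/mol above the separate reactants at B3LYP-D3/TZVP; a reaction energy of -6.1 kcal/mol at B3LYP-D3/TZVP.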